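In `CC(C)/[CH:9]=[S+:3]/[O-:5]` the sulfur S3 stands between C9 and O5. C9 carries the isopropyl group and one hydrogen, S3 bears the formal positive charge and O5 the formal negative one. In `c1coc(C[C:2]#[CH:6])n1` the triple bond joins C2 and C6. C2 carries a methylene link to the oxazole ring, and C6 is the bare terminal carbon, with one hydrogen.

C9 and O5 are the two ends of the three-atom unit, C2 and C6 the two ends of the triple bond, so a ring of five atoms closes whichever way the molecules meet. The fork lies in the pairing. The path named substituted carbon at oxygen is drawn as `CC(C)/[CH:9]=[S+:3]/[O-:5].c1coc(C[C:2]#[CH:6])n1>>CC(C)[C@H:9]1[S:3][O:5][C:2](Cc2ncco2)=[CH:6]1`. On it C9-C6 forms and O5-C2 forms. Its product is `CC(C)[C@@H]1C=C(Cc2ncco2)OS1`. The path named substituted carbon at carbon is drawn as `CC(C)/[CH:9]=[S+:3]/[O-:5].c1coc(C[C:2]#[CH:6])n1>>CC(C)[C@H:9]1[S:3][O:5][CH:6]=[C:2]1Cc1ncco1`. On it C9-C2 forms and O5-C6 forms. Its product is `CC(C)[C@H:9]1[S:3][O:5][CH:6]=[C:2]1Cc1ncco1`. In both products C9-S3 drops to a single bond and C2-C6 drops to a double bond, while the isopropyl group stays on C9 and the methylene link stays on C2.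

The forecaster reasoned that C9 would be the electrophilic end of the sulfine and O5 the nucleophilic end. It reasoned that C9 should then bond to the alkyne carbon with the larger frontier coefficient. The forecaster judged that this would be C6, since the alkyl group should push electron density toward the far end of the triple bond. The forecaster argued that joining C2 to C9 would force two substituted centres together in the forming ring, and that pairing C2 with O5 would cost little. The forecaster expected that the substituted carbon at oxygen path would have the lower barrier.

Now the energies. The level is ωB97M-V/def2-TZVP//B3LYP-D3(BJ)/def2-SVP in the gas phase and the energies are given in electronic energy, unless something else is named; a barrier is counted from the separated molecules. The blind forecast that the substituted carbon at oxygen path would have the lower barrier does not hold: the barrier in electronic energy above the separated molecules at ωB97M-V/def2-TZVP//B3LYP-D3(BJ)/def2-SVP in the gas phase on the substituted carbon at oxygen path, 20.1 kcal/mol, and that on the substituted carbon at carbon path, 21.0 kcal/mol, are about the same.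

The next question is how far each new bond has come at the saddle point. Charges are IAO charges and bond orders are Wiberg bond orders in the IAO basis, at B3LYP-D3(BJ)/def2-SVP. In each path the reacting atoms form a ring of five atoms at the transition state. The transition state is early in both paths. C9-C6 stands at 37% of its change in bond order at the transition state of the substituted carbon at oxygen path, and O5-C2 stands at 23% of its change in bond order. The other pairing gives a second pair of bonds to inspect. C9-C2 stands at 32% of its change in bond order at the transition state of the substituted carbon at carbon path, and O5-C6 stands at 29% of its change in bond order. C9-C2 and O5-C6 are about equally far along at the transition state of the substituted carbon at carbon path.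

With both saddle points in view, the two barriers can be set beside each other. The barrier in electronic energy above the separated molecules at ωB97M-V/def2-TZVP//B3LYP-D3(BJ)/def2-SVP in the gas phase of the substituted carbon at carbon path and that of the substituted carbon at oxygen path lie 0.9 kcal/mol apart, which counts as about the same. The substituted carbon at oxygen path and the substituted carbon at carbon path lie too close to name a winner.

What remains is what the two transition states carry on their reacting atoms. Start with the sulfine carbon. The charge on C9 at the transition state of the substituted carbon at oxygen path, -0.26 e, and that at the transition state of the substituted carbon at carbon path, -0.27 e, are about the same. The oxygen is next. The charge on O5 at the transition state of the substituted carbon at oxygen path, -0.74 e, is more negative than that at the transition state of the substituted carbon at carbon path, -0.69 e. The alkyne carbons have exchanged partners between the paths, and each path has its own pair of values. The pairing of C9 with C6 has -0.25 e on C6 at the transition state of the substituted carbon at oxygen path and 0.06 e on C2. The opposite pairing has -0.10 e on C2 at the transition state of the substituted carbon at carbon path and -0.12 e on C6.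

At the end of each path stands a five-membered ring. The reaction energy in electronic energy between the separate, relaxed molecules of the two sides at ωB97M-V/def2-TZVP//B3LYP-D3(BJ)/def2-SVP in the gas phase on the substituted carbon at oxygen path, -56.1 kcal/mol, is lower than that on the substituted carbon at carbon path, -54.7 kcal/mol. One further comparison of the two barriers remains. The barrier in electronic energy above the separated molecules at B3LYP-D3(BJ)/def2-SVP in the gas phase on the substituted carbon at oxygen path, 9.2 kcal/mol, and that on the substituted carbon at carbon path, 9.7 kcal/mol, are about the same.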